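I start from the drawing of `C[NH:6][NH:4][C:8](C)(O)[CH3:7]`. C8 carries a hydroxyl group, two methyl groups and N4. One of those methyl groups is C7. N4 is joined to N6, and N6 holds a methyl group and the hydrogen H6. So H6 and C7 sit at the two ends of a short chain: N6, N4, C8.

Now the products, `C/[N:6]=[NH+:4]\[C-:8](C)O` and `[CH4:7]`. Methane leaves. To make it, C7 has to let go of C8 and pick up H6. I write down the changes. C8-C7 breaks. N6-H6 breaks. C7-H6 forms. What stays behind is drawn with a double bond between N6 and N4, a positive formal charge on N4 and a negative one on C8. C8 keeps its hydroxyl group and its other methyl group.

That is the step. I move on to the energies. The saddle point and the minima on both sides were optimised once, and every other level is a single point on those geometries. Convention before any value: the level is B3LYP-D3(BJ)/def2-SVP in the gas phase and the energies are given in electronic energy, unless something else is named; a barrier is counted from the minimum at the reactant end of the path.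

How high is the barrier at the geometry's own level? For this methane loss I get a barrier of 64.6 kcal/mol in electronic energy above the minimum at the reactant end of the path at B3LYP-D3(BJ)/def2-SVP in the gas phase.

What does the same functional give with the dispersion term left out? The single points return a barrier of 64.7 kcal/mol in electronic energy above the minimum at the reactant end of the path at B3LYP/def2-SVP//B3LYP-D3(BJ)/def2-SVP in the gas phase.

And the remaining level? There the step has a barrier of 72.6 kcal/mol in electronic energy above the minimum at the reactant end of the path at ωB97M-V/def2-TZVP//B3LYP-D3(BJ)/def2-SVP in the gas phase.

Next, the two ends of the path. The geometry's own level yields a reaction energy in electronic energy between the minima at the two ends of the path at B3LYP-D3(BJ)/def2-SVP in the gas phase that comes to 28.9 kcal/mol. The dispersion-free single points show a reaction energy in electronic energy between the minima at the two ends of the path at B3LYP/def2-SVP//B3LYP-D3(BJ)/def2-SVP in the gas phase that comes to 27.1 kcal/mol. The remaining level has a reaction energy in electronic energy between the minima at the two ends of the path at ωB97M-V/def2-TZVP//B3LYP-D3(BJ)/def2-SVP in the gas phase that comes to 37.0 kcal/mol.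

Now the shifts, in the same order. For the dispersion term, at B3LYP-D3(BJ)/def2-SVP, in electronic energy, the D3(BJ) dispersion term moves the barrier, counted from the minimum at the reactant end of the path, by 0.1 kcal/mol, which counts as about the same. For the change of level, going from B3LYP-D3(BJ)/def2-SVP to ωB97M-V/def2-TZVP//B3LYP-D3(BJ)/def2-SVP, in electronic energy in the gas phase, raises the barrier, counted from the minimum at the reactant end of the path, by 8.0 kcal/mol.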